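`Fc1cccc([C:8]#[N+:9][S-:1])c1.CC(C)(C)[C:6]#[CH:4]`

We have two bonds to make on this board, C8-C4 and S1-C6, and the drawing marks none for breaking: `Fc1cccc([C:8]#[N+:9][S-:1])c1.CC(C)(C)[C:6]#[CH:4]>>CC(C)(C)[c:6]1[s:1][n:9][c:8](-c2cccc(F)c2)[cH:4]1`. As drawn, from left to right, this step is a 1,3-dipolar cycloaddition of a nitrile sulfide to an alkyne.

Let us read the partners slowly. In `Fc1cccc([C:8]#[N+:9][S-:1])c1` a chain runs from C8 through N9 to S1, with a formal positive charge on N9 and a formal negative charge on S1, and a fluorophenyl ring is attached to C8. In `CC(C)(C)[C:6]#[CH:4]` C6 carries the tert-butyl group and C4 carries the one hydrogen. C8-N9 is drawn as a triple bond, and C4-C6 is drawn as a triple bond too.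

In the product, C8 is joined to C4 and S1 is joined to C6. That places the tert-butyl group on C6, next to S1, and the fluorophenyl ring on C8, next to N9, in `CC(C)(C)[c:6]1[s:1][n:9][c:8](-c2cccc(F)c2)[cH:4]1`. The product as drawn holds a five-membered ring. Going round it we meet S1, N9, C8, C4 and C6, so C8-N9 and C4-C6 both stand inside it. Three of those atoms, S1, N9 and C8, come from `Fc1cccc(C#[N+][S-])c1`, and the other two, C4 and C6, come from `C#CC(C)(C)C`.

Now we turn to the path that joins the partners to that ring, and two conventions go on the board. For the energies, what follows is electronic energy at B3LYP-D3(BJ)/def2-SVP in the gas phase wherever nothing else is named, with each barrier counted from the complex of the two partners. For the bonds, the bond orders are of Wiberg's kind, in the IAO basis.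

Where does the transition state lie? The transition state comes at 19% of the stretch of the path in which the bonds change, and judged by how far the bond changes have come, the transition state is early.

How high is the barrier? In the calculation, the climb comes to a barrier of 14.0 kcal/mol in electronic energy above the complex of the two partners at B3LYP-D3(BJ)/def2-SVP in the gas phase, and beside it stands a barrier of 17.0 kcal/mol in electronic energy above the complex of the two partners at ωB97M-V/def2-TZVP//B3LYP-D3(BJ)/def2-SVP in the gas phase. The path has a single stage.

We walk on along the path and put a finger on C8-C4 and S1-C6. At 25% of the stretch of the path in which the bonds change the electronic energy at B3LYP-D3(BJ)/def2-SVP in the gas phase is 13.5 kcal/mol above the complex of the two partners, with C8-C4 at 2.15 Å (bond order 0.34), S1-C6 at 2.89 Å (0.24).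

We walk on again, with the finger on the same pairs, C8 with C4 and S1 with C6. At 98% of that stretch the energy is -61.2 kcal/mol, with C8-C4 at 1.47 Å (bond order 1.18), S1-C6 at 1.89 Å (1.07).

The point at 98% of that stretch is not the path's end: its energy stands 12.8 kcal/mol above the minimum at the product end of the path. The calculation finds a reaction energy in electronic energy between the minima at the two ends of the path at B3LYP-D3(BJ)/def2-SVP in the gas phase that comes to -74.0 kcal/mol.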